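The ring first: at the saddle point of `C/[N+:4]([O-:7])=[CH:1]/c1cccc(C#N)c1.[CH:6]#[CH:3]>>C[N:4]1[O:7][CH:3]=[CH:6][C@@H:1]1c1cccc(C#N)c1`, the reacting atoms C1, N4, O7, C3 and C6 form a ring of five atoms. Note to self, read the left side slowly. C1 carries one hydrogen and a benzene ring with a cyano group in the meta position, and it is double-bonded to N4. N4 carries a methyl group and O7, with a formal plus on N4 and a formal minus on O7. The partner is the bare triple bond C6-C3, with one hydrogen on each carbon.

The step drawn here, read from left to right, is a 1,3-dipolar cycloaddition of a nitrone to an alkyne.

Now the right side. The product is a five-membered ring running N4, O7, C3, C6, C1, with the charges gone and the methyl group still on N4. Two bonds form, C1-C6 and O7-C3. C1-N4 drops to a single bond. C6-C3 is triple on the left and double on the right. C1 ends up with four different neighbours.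

The saddle point and the minima on both sides were optimised at B3LYP-D3(BJ)/def2-SVP, and every other level here is a single point on those geometries. The questions for these notes: how high is the barrier at the geometry's own level, what reaction energy goes with it, and how far from that barrier does each other level land?

Convention, once: unless the sentence names something else, read every energy as electronic energy at B3LYP-D3(BJ)/def2-SVP in the gas phase and every barrier as measured from the separated molecules. The geometry's own level gives a barrier of 11.4 kcal/mol at B3LYP-D3(BJ)/def2-SVP in the gas phase, in electronic energy, above the separated molecules. For the whole step there is a -45.2 kcal/mol reaction energy at B3LYP-D3(BJ)/def2-SVP in the gas phase, in electronic energy, between the separate, relaxed molecules of the two sides.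

I'll take the other levels one functional at a time. The sibling of the geometry's level, with the same basis set, comes first, with a barrier of 17.9 kcal/mol at B3LYP/def2-SVP//B3LYP-D3(BJ)/def2-SVP in the gas phase, in electronic energy, above the separated molecules. Its figure for the step is a -40.0 kcal/mol reaction energy at B3LYP/def2-SVP//B3LYP-D3(BJ)/def2-SVP in the gas phase, in electronic energy, between the separate, relaxed molecules of the two sides. Set against B3LYP-D3(BJ)/def2-SVP, B3LYP/def2-SVP//B3LYP-D3(BJ)/def2-SVP raises the barrier, counted from the separated molecules, by 6.5 kcal/mol; both barriers are in electronic energy in the gas phase.

Next is a different functional in two basis sets. The first basis set brings a barrier of 12.3 kcal/mol at M06-2X/6-31G(d)//B3LYP-D3(BJ)/def2-SVP in the gas phase, in electronic energy, above the separated molecules. Beside it stands a -52.0 kcal/mol reaction energy at M06-2X/6-31G(d)//B3LYP-D3(BJ)/def2-SVP in the gas phase, in electronic energy, between the separate, relaxed molecules of the two sides. Set against B3LYP-D3(BJ)/def2-SVP, M06-2X/6-31G(d)//B3LYP-D3(BJ)/def2-SVP moves the barrier, counted from the separated molecules, by 0.9 kcal/mol: the two values count as about the same; both barriers are in electronic energy in the gas phase.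

The second basis set brings a barrier of 16.8 kcal/mol at M06-2X/def2-TZVP//B3LYP-D3(BJ)/def2-SVP in the gas phase, in electronic energy, above the separated molecules. The step now comes to a -44.4 kcal/mol reaction energy at M06-2X/def2-TZVP//B3LYP-D3(BJ)/def2-SVP in the gas phase, in electronic energy, between the separate, relaxed molecules of the two sides. Set against B3LYP-D3(BJ)/def2-SVP, M06-2X/def2-TZVP//B3LYP-D3(BJ)/def2-SVP raises the barrier, counted from the separated molecules, by 5.4 kcal/mol; both barriers are in electronic energy in the gas phase.

One functional remains, in one basis set, and for it the calculation has a barrier of 13.5 kcal/mol at ωB97X-D/def2-SVP//B3LYP-D3(BJ)/def2-SVP in the gas phase, in electronic energy, above the separated molecules. The matching figure for the step is a -51.5 kcal/mol reaction energy at ωB97X-D/def2-SVP//B3LYP-D3(BJ)/def2-SVP in the gas phase, in electronic energy, between the separate, relaxed molecules of the two sides. Set against B3LYP-D3(BJ)/def2-SVP, ωB97X-D/def2-SVP//B3LYP-D3(BJ)/def2-SVP raises the barrier, counted from the separated molecules, by 2.1 kcal/mol; both barriers are in electronic energy in the gas phase.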